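`N/[C:8](O)=[C:3](\N)[C:4](=[O:6])[OH:7]`

The bonds change in a ring of four atoms at the saddle point: C8, C3, C4 and O7. In the reactant `N/[C:8](O)=[C:3](\N)[C:4](=[O:6])[OH:7]` the hydroxyl oxygen O7 belongs to the acid group at C4, and C4 is joined through C3 to C8.

What has to happen to reach `N[C:8](O)([OH:7])[C:3](N)=[C:4]=[O:6]`? The hydroxyl group moves across. C8-O7 forms and C4-O7 breaks. C8-C3 drops to a single bond, and C4-C3 rises to a double bond. C8 then carries two hydroxyl groups and an amino group, while C4 keeps only C3 and O6 as neighbours.

Where do the geometries come from? The saddle point and the minima on both sides of it were optimised at B3LYP-D3(BJ)/def2-SVP in the gas phase. Every other level named below is a single point on those geometries.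

What is open, then? How high is the climb to this four-membered arrangement, and how much does that number move when the level is changed? A convention comes before any energy: what follows is electronic energy at B3LYP-D3(BJ)/def2-SVP in the gas phase wherever nothing else is named, with each barrier counted from the minimum at the reactant end of the path.

What does the dispersion term do to the climb? The calculation gives this answer: at B3LYP-D3(BJ)/def2-SVP, in electronic energy, the D3(BJ) dispersion term moves the barrier, counted from the minimum at the reactant end of the path, by 0.2 kcal/mol, which counts as about the same.

What does the change to the other level do? According to the calculation, going from B3LYP-D3(BJ)/def2-SVP to M06-2X/def2-TZVP//B3LYP-D3(BJ)/def2-SVP, in electronic energy in the gas phase, moves the barrier, counted from the minimum at the reactant end of the path, by 0.3 kcal/mol, which counts as about the same.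

How high are the barriers themselves? Going through the levels in turn, the calculation finds that the barrier in electronic energy above the minimum at the reactant end of the path in the gas phase, always with the saddle point and the minima on both sides as optimised at B3LYP-D3(BJ)/def2-SVP, comes to 60.9 kcal/mol at B3LYP-D3(BJ)/def2-SVP, 60.8 kcal/mol at B3LYP/def2-SVP and 61.3 kcal/mol at M06-2X/def2-TZVP.

What does the hydroxyl shift cost between the two minima? At the geometry's own level the calculation gives a reaction energy of 42.7 kcal/mol in electronic energy between the minima at the two ends of the path at B3LYP-D3(BJ)/def2-SVP in the gas phase. With the dispersion term left out it gives a reaction energy of 42.7 kcal/mol in electronic energy between the minima at the two ends of the path at B3LYP/def2-SVP//B3LYP-D3(BJ)/def2-SVP in the gas phase. The remaining level gives a reaction energy of 37.9 kcal/mol in electronic energy between the minima at the two ends of the path at M06-2X/def2-TZVP//B3LYP-D3(BJ)/def2-SVP in the gas phase.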